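Student: How far does the barrier of this ring closure move when the same geometries are put through other levels of theory?

Tutor: Let us begin with the molecule as it is drawn, `C[C:5](O[C:6](N)=[C:4](C)C)=[O:3]`. C5 is a carbonyl carbon: it carries a methyl group, the double-bonded oxygen O3, and a single-bonded oxygen that links it to C6. C6 bears an amino group and is double-bonded to C4, and C4 carries two methyl groups. So the bridging oxygen holds the carbonyl group and the alkene side by side.

Now look at the product, `C[C:5]12O[C:6]1(N)[C:4](C)(C)[O:3]2`. C6-C5 forms, and with the bridging oxygen these two carbons then sit in a ring of three atoms. C4-O3 forms as well, which gives a second ring made of C5, C6, C4 and O3. In the drawing C6-C4 drops to a single bond, and C5-O3 drops to a single bond too. Two new bonds, two double bonds given up, and two small rings that share the C6-C5 edge. At the saddle point the reacting atoms C5, C6, C4 and O3 form a ring of four atoms.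

That leaves the questions you came with. How high is the climb to this saddle point? What does each of the other levels make of it? And how far apart do the two ends of the path lie?

Before any energy, the convention: barriers are counted from the minimum at the reactant end of the path; unless something else is named they are given in electronic energy, in the gas phase, at B3LYP-D3(BJ)/def2-SVP. The saddle point and the minima on both sides were optimised there, and every other level is a single point on those geometries.

For the climb, the calculation gives this result: on the geometries optimised at B3LYP-D3(BJ)/def2-SVP, the saddle point's and those of the minima on both sides, the barrier in electronic energy above the minimum at the reactant end of the path in the gas phase comes to 78.2 kcal/mol at B3LYP/def2-SVP, 78.6 kcal/mol at M06-2X/def2-TZVP, 75.6 kcal/mol at ωB97M-V/def2-TZVP and 77.1 kcal/mol at B3LYP-D3(BJ)/def2-SVP.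

The reaction energies come next, in the same order of levels. The functional of the geometries, taken here in its plain form, gives a reaction energy of 39.3 kcal/mol in electronic energy between the minima at the two ends of the path at B3LYP/def2-SVP//B3LYP-D3(BJ)/def2-SVP in the gas phase. The next functional gives a reaction energy of 35.0 kcal/mol in electronic energy between the minima at the two ends of the path at M06-2X/def2-TZVP//B3LYP-D3(BJ)/def2-SVP in the gas phase. The third gives a reaction energy of 33.5 kcal/mol in electronic energy between the minima at the two ends of the path at ωB97M-V/def2-TZVP//B3LYP-D3(BJ)/def2-SVP in the gas phase. The level of the geometries itself gives a reaction energy of 39.1 kcal/mol in electronic energy between the minima at the two ends of the path at B3LYP-D3(BJ)/def2-SVP in the gas phase.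

Now your actual question, the shifts of the barrier against the level of the geometries. According to the calculation, going from B3LYP-D3(BJ)/def2-SVP to B3LYP/def2-SVP//B3LYP-D3(BJ)/def2-SVP, in electronic energy in the gas phase, raises the barrier, counted from the minimum at the reactant end of the path, by 1.1 kcal/mol. For the next functional, going from B3LYP-D3(BJ)/def2-SVP to M06-2X/def2-TZVP//B3LYP-D3(BJ)/def2-SVP, in electronic energy in the gas phase, raises the barrier, counted from the minimum at the reactant end of the path, by 1.6 kcal/mol. And for the third, going from B3LYP-D3(BJ)/def2-SVP to ωB97M-V/def2-TZVP//B3LYP-D3(BJ)/def2-SVP, in electronic energy in the gas phase, lowers the barrier, counted from the minimum at the reactant end of the path, by 1.4 kcal/mol.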